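`C=C[C:9]#[N+:3][O-:6].c1coc([C:8]#[N:5])n1`

A vinyl group sits on C9 of the nitrile oxide, and C9 is bonded to N3, which carries O6. An oxazole ring sits on C8 of the cyano group, attached through the ring carbon that lies between the ring oxygen and the ring nitrogen. The reaction as drawn is `C=C[C:9]#[N+:3][O-:6].c1coc([C:8]#[N:5])n1>>C=C[c:9]1[n:3][o:6][c:8](-c2ncco2)[n:5]1`.

As drawn, from left to right, this step is a 1,3-dipolar cycloaddition of a nitrile oxide to a cyano group.

Which atoms meet? The chain of the nitrile oxide ends in C9 and O6, and the cyano group offers C8 and N5. C9-N5 forms as one new bond, and O6-C8 forms as the other.

What do the triple bonds become? C9-N3 and N5-C8 are each drawn triple on the left and double on the right. The formal charges drawn on N3 and O6 are absent from the product.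

What does the product contain? It is an oxadiazole whose five ring atoms run C9, N3, O6, C8, N5.

One level serves throughout, B3LYP-D3(BJ)/def2-SVP, and the energies are electronic; the structures are the gas-phase ones throughout, and a solvent model is laid on them in single-point calculations; the zero of every barrier is the separated molecules. In the gas phase this step's barrier is 9.1 kcal/mol; in a conductor-like polarizable continuum model of toluene it is 10.6 kcal/mol: a change of +1.5 kcal/mol. Looking at all 66 counted steps of this class, the same change of medium shifts the barrier by +2.0 kcal/mol in the median, and by +1.4 kcal/mol to +2.7 kcal/mol in eight of ten; this step is one of the counted; it lies within that span. When a further step of the class is taken up, to get the barrier in the conductor-like model of toluene, add 2.0 kcal/mol to the one in the gas phase; the margin that goes with the estimate is 0.7 kcal/mol, the farthest that the span runs from its median; what the margin covers is the shift's spread among the counted steps, not a model's error. On the present step 9.1 kcal/mol plus 2.0 kcal/mol comes out at 11.1 kcal/mol, beside 10.6 kcal/mol computed in the conductor-like model of toluene; the gap, 0.5 kcal/mol, lies inside the margin; without the 2.0 kcal/mol of the rule the gap is 1.5 kcal/mol.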